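`C[C@H:7]1[CH:2]=[C:4](C2CC2)[CH2:1][C:8](=O)[O:9]1`

A methyl group sits on C7 and a cyclopropyl group on C4 in this reaction: `C[C@H:7]1[CH:2]=[C:4](C2CC2)[CH2:1][C:8](=O)[O:9]1>>C/[CH:7]=[CH:2]/[C:4](C1CC1)=[CH2:1].O=[C:8]=[O:9]`. Read the left side atom by atom. The ring has six members: C7, C2, C4, C1, C8 and O9. C7 carries the methyl group and one hydrogen, and it is the stereocentre of the molecule. C2 bears one hydrogen and is joined to C4 by the one carbon-carbon double bond of the ring. C4 holds the cyclopropyl group, which stays intact on the right side. C1 is a methylene between C4 and the carbonyl carbon C8. C8 is bonded to O9, and O9 closes the ring at C7, so the molecule is a lactone.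

Now the right side. C8 and its two oxygens leave as carbon dioxide, `O=[C:8]=[O:9]`, and the four carbons C7, C2, C4 and C1 remain as the diene `[CH2:1]=[C:4](/[CH:2]=[CH:7]/C)C1CC1`. To get there two bonds break, C1-C8 and C7-O9. Each of them starts at a carbon joined directly to the ring double bond: C1 is attached to C4, and C7 is attached to C2. O9-C8 rises to a double bond, which completes carbon dioxide. In the carbon chain, C1-C4 and C2-C7 each rise to a double bond, and C4-C2 drops to a single bond. The ring double bond of the drawing thus becomes the single bond in the middle of the diene, with a double bond on each side of it. C7 is no longer a stereocentre, and C2-C7 is drawn trans.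

How high is the barrier to taking this ring apart?

No structure was relaxed in a solvent: each number there rests on single points at the gas-phase geometries and is set against the gas phase; energies are electronic, at B3LYP-D3(BJ)/def2-SVP, the barrier counted from the minimum at the reactant end of the path; 0.5 kcal/mol or less counts as about the same. The calculation finds a barrier of 30.5 kcal/mol in the gas phase for this step. In the conductor-like model acetonitrile lowers the barrier by 4.1 kcal/mol and toluene lowers it by 2.1 kcal/mol. In SMD acetonitrile lowers the barrier by 2.9 kcal/mol and toluene lowers it by 1.1 kcal/mol. Between the conductor-like model and SMD the barrier differs most for acetonitrile: by 1.2 kcal/mol, SMD's being the higher. The charges are IAO charges. The labelled atoms are the ring atoms C1, C2, C4, C7, C8 and O9 of the drawn lactone; at them C1-C8 and C7-O9 break, C1-C4, C2-C7 and O9-C8 each rise to a double bond, and C4-C2 drops to a single bond. Signs aside, the labelled atoms bear 0.21 e more charge at the transition state than at the reactant end of the path. Of every 100 steps computed alike whose labelled atoms bear over 0.10 e more charge, signs aside, at the transition state, acetonitrile in the conductor-like model lowers the barrier in 64, leaves it about the same in 20 and raises it in 16: this step is one of the 64 with the lower barrier; in SMD acetonitrile lowers this step's barrier.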